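`c1ccc([C:5]2=[CH:1][CH:8]=[CH:4]C2)cc1.FC[CH:7]=[O:9]`

Let's start with what sits on the atoms that react. In the five-membered ring, C5 carries the phenyl group and is double-bonded to C1, C8 is double-bonded to C4, and a methylene links C4 to C5. In the small partner, C7 is an aldehyde carbon with a fluoromethyl group, double-bonded to O9. We write the step out: `c1ccc([C:5]2=[CH:1][CH:8]=[CH:4]C2)cc1.FC[CH:7]=[O:9]>>FC[C@@H:7]1[C@:5]2(c3ccccc3)C[C@@H:4]([CH:8]=[CH:1]2)[O:9]1`.

As drawn, from left to right, this step is a hetero-Diels-Alder reaction of a diene with a heterodienophile.

Two bonds form, C5-C7 and C4-O9. C1-C8 gains double-bond character, C5-C1 and C8-C4 drop to single bonds, and C7-O9 drops to a single bond. The reacting atoms make a ring of six atoms at the transition state, and its shape is exo.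

What would one expect from the drawing alone? The forecaster expected a carbonyl partner to be poorer than an alkene because of its strong carbon-oxygen pi bond and low-lying orbitals. It reasoned that the fluoromethyl group would help by lowering the acceptor orbital. It also thought the ring should help by locking the diene in its reactive conformation. It expected the phenyl group on C5 to raise the donor orbital somewhat. The forecaster reasoned that trading two pi bonds for two new single bonds should release energy. It expected less release than in the all-carbon case because of the strong carbonyl pi bond. It also thought the bicyclic framework and the lost phenyl conjugation should cost something.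

Now we need a convention: unless something else is named, an energy here is an electronic energy at ωB97M-V/def2-TZVP on geometries from B3LYP-D3(BJ)/def2-SVP in the gas phase and a barrier is counted from the separated molecules. How high is the climb? The calculation arrives at a 19.7 kcal/mol barrier at ωB97M-V/def2-TZVP//B3LYP-D3(BJ)/def2-SVP in the gas phase, in electronic energy, above the separated molecules. The blind forecast of 19.0 kcal/mol for the barrier in electronic energy above the separated molecules at ωB97M-V/def2-TZVP//B3LYP-D3(BJ)/def2-SVP in the gas phase came out 0.7 kcal/mol too low, which counts as a hit.

From where else can we count? The other starting point gives a 27.1 kcal/mol barrier at ωB97M-V/def2-TZVP//B3LYP-D3(BJ)/def2-SVP in the gas phase, in electronic energy, above the complex of the two partners. Counted from the complex of the two partners the barrier in electronic energy at B3LYP-D3(BJ)/def2-SVP in the gas phase is 9.9 kcal/mol higher than counted from the separated molecules. The depth of the complex is no sharp number here: in a double-zeta basis close partners borrow each other's basis functions, and that lowers both the complex and the transition state by a few kcal/mol against the separated molecules.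

Now we leave the zero alone and turn to the level. Side by side, with the saddle point and the minima on both sides kept as optimised at B3LYP-D3(BJ)/def2-SVP, the barrier in electronic energy above the separated molecules in the gas phase comes to 16.4 kcal/mol at B3LYP-D3(BJ)/def2-SVP, 15.9 kcal/mol at B3LYP-D3(BJ)/6-31G(d), 21.4 kcal/mol at B3LYP-D3(BJ)/def2-TZVP, 17.4 kcal/mol at PBE0-D3(BJ)/def2-TZVP and 19.7 kcal/mol at ωB97M-V/def2-TZVP. We take them against the geometry's own level one at a time. With B3LYP-D3(BJ)/def2-SVP as the reference, B3LYP-D3(BJ)/6-31G(d)//B3LYP-D3(BJ)/def2-SVP moves the barrier, counted from the separated molecules, by no more than 0.5 kcal/mol, in electronic energy in the gas phase: the two values count as about the same. Next, with B3LYP-D3(BJ)/def2-SVP as the reference, B3LYP-D3(BJ)/def2-TZVP//B3LYP-D3(BJ)/def2-SVP gives a barrier, counted from the separated molecules, that is 5.0 kcal/mol higher, in electronic energy in the gas phase. Then, with B3LYP-D3(BJ)/def2-SVP as the reference, PBE0-D3(BJ)/def2-TZVP//B3LYP-D3(BJ)/def2-SVP moves the barrier, counted from the separated molecules, by no more than 1.0 kcal/mol, in electronic energy in the gas phase: the two values count as about the same.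

Where does the step lead? The separate molecules show a reaction energy of -12.4 kcal/mol at ωB97M-V/def2-TZVP//B3LYP-D3(BJ)/def2-SVP in the gas phase, in electronic energy, between the separate, relaxed molecules of the two sides. The blind forecast of -16.0 kcal/mol for the reaction energy in electronic energy between the separate, relaxed molecules of the two sides at ωB97M-V/def2-TZVP//B3LYP-D3(BJ)/def2-SVP in the gas phase came out 3.6 kcal/mol too low. The path itself has a reaction energy of -4.0 kcal/mol at ωB97M-V/def2-TZVP//B3LYP-D3(BJ)/def2-SVP in the gas phase, in electronic energy, between the minima at the two ends of the path. The geometry's level has a reaction energy of 2.1 kcal/mol at B3LYP-D3(BJ)/def2-SVP in the gas phase, in electronic energy, between the minima at the two ends of the path.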